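`[H]/N=[CH:8]\[N:1](O)/[C:4](N)=[CH:5]\O`

The reacting atoms N1, C4, C5 and C8 form a ring of four atoms at the transition state. In the reactant `[H]/N=[CH:8]\[N:1](O)/[C:4](N)=[CH:5]\O`, N1 carries a hydroxy group and is bonded both to the formimidoyl carbon C8 and to C4. C4 bears an amino group and is doubly bonded to C5, the carbon with the enol hydroxy group. In the product `[H]/N=[CH:8]\[CH:5](O)/[C:4](N)=[N:1]/O`, C8 stands on C5, and N1 is the nitrogen of an oxime. The whole change reads `[H]/N=[CH:8]\[N:1](O)/[C:4](N)=[CH:5]\O>>[H]/N=[CH:8]\[CH:5](O)/[C:4](N)=[N:1]/O`.

Four bonds are involved. C5-C8 forms. N1-C8 breaks. N1-C4 rises to a double bond, and C4-C5 drops to a single bond. The formimidoyl group thus moves from nitrogen to carbon across the unit made of N1, C4 and C5, and the hydroxy groups, the amino group and the imine nitrogen keep their places.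

Three questions are open. Do the bond to C5 and the bond to N1 change in one go or one by one? Where on the path does the transition state lie? How high is the barrier?

Two conventions are needed for the walk along the path. For the bonds, bond orders are Wiberg bond orders in the IAO basis. For the energies, energies are given in electronic energy at B3LYP-D3(BJ)/def2-SVP in the gas phase, unless something else is named, and a barrier is counted from the minimum at the reactant end of the path.

The place to look in the molecule is C8, with its distance to C5 on one side and to N1 on the other. In the calculation, at 25% of the stretch of the path in which the bonds change the electronic energy at B3LYP-D3(BJ)/def2-SVP in the gas phase is 28.9 kcal/mol above the minimum at the reactant end of the path, with C5-C8 at 2.46 Å (bond order 0.12), N1-C8 at 1.43 Å (0.99).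

The next thing to look at is the top of the profile and its position. According to the computed path, the transition state comes at 48% of the stretch of the path in which the bonds change. The climb to that point comes out as a barrier in electronic energy above the minimum at the reactant end of the path at B3LYP-D3(BJ)/def2-SVP in the gas phase that comes to 40.6 kcal/mol. A single-point energy on the same geometries yields a barrier in electronic energy above the minimum at the reactant end of the path at ωB97M-V/def2-TZVP//B3LYP-D3(BJ)/def2-SVP in the gas phase that comes to 40.6 kcal/mol.

Beyond the top the same two distances at C8 remain the ones to watch, now near the product end of the stretch. There, at 99% of the stretch of the path in which the bonds change the electronic energy at B3LYP-D3(BJ)/def2-SVP in the gas phase is 8.4 kcal/mol above the minimum at the reactant end of the path, with C5-C8 at 1.56 Å (bond order 0.94), N1-C8 at 2.16 Å (0.10).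

What remains is the sequence of the two changes at C8, the question put at the start. On this the calculation finds that along the path C5-C8 changes before N1-C8.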